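Study notes, methyl radical on the sulfonamide substrate. The forecaster could see the structures, the bonds that change, the level, the medium and what was asked; it could see none of the calculated numbers. The reaction as drawn: `CS(=O)(=O)N[c:1]1ccc[c:2](C#Cc2cncnc2Nc2ccc(OCc3cccc(F)c3)c(Cl)c2)[cH:3]1.[CH3:8]>>CS(=O)(=O)N[C:1]1=CC=C[C:2](C#Cc2cncnc2Nc2ccc(OCc3cccc(F)c3)c(Cl)c2)[C@H:3]1[CH3:8]`. The change drawn is an attack of a small carbon radical on a carbon of a six-membered aromatic ring. C3 is bonded to C1, which bears the sulfonamide nitrogen, and to C2, which bears the alkynyl group. The new bond is C3-C8, from the ring carbon C3 to the methyl carbon C8.

The forecaster reasoned that the step should trade ring stabilisation for a new carbon-carbon sigma bond. The forecaster judged plain benzene to be the right reference for the barrier. Attack at C3 should put unpaired spin on C1, on C2 and on the ring carbon para to C3. Spin on C2 should conjugate with the alkynyl group and spread into the triple bond and the pyrimidine ring. The forecaster thought this the main source of stabilisation. Spin on C1 should gain some further help from the nitrogen lone pair, though the forecaster reasoned that the sulfonyl group would weaken that help by withdrawing electron density. The forecaster concluded that the two substituents should work together at this site. The forecaster expected little hindrance from the slim alkynyl group and the rotatable sulfonamide. The forecaster therefore expected a barrier below that of benzene. The forecaster also reasoned that a greater release of energy should make the transition state slightly earlier, and it inferred its C3-C8 length from that.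

Now the calculation. For the energies, the scale is gas-phase electronic energy, from the separated molecules. The origin of both geometries and energies is the neural network potential OrbMol v2. For this addition at C3 the calculation finds a barrier of 4.4 kcal/mol. The blind guess of 6.0 kcal/mol for the barrier turned out 1.6 kcal/mol too high. The step as a whole comes with a reaction energy of -23.5 kcal/mol, between the separate, relaxed molecules of the two sides. One initial conformer underlies the barrier.

The ring bonds next to C3 come in as C2-C3 at 1.40 Å at the path's start and C1-C3 at 1.39 Å in the path's first minimum. Then the computation shows C2-C3 of length 1.42 Å in the transition structure and C1-C3 at 1.41 Å at the saddle point. The ring picture closes with C2-C3 measuring 1.51 Å at the path's product end and C1-C3 at 1.50 Å at the end of the path. The new bond appears as C3-C8 at 1.55 Å at the path's end. The saddle point itself has a C3-C8 separation of 2.24 Å at the transition state. The guess of 2.32 Å for C3-C8 turned out 0.08 Å too long. The potential was built to copy ωB97M-V in def2-TZVPD. To agree with DFT on similar steps, the energy of the separated reactants was raised by four tenths of a kcal/mol.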